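Here is the reaction as drawn for the propanoyl member: `C1C[C:5](=[O+:2][O-:9])C1.CCC(=O)C1([SH:4])CC1>>CCC(=O)C1([S:4][C:5]2([O:2][OH:9])CCC2)CC1`. Let us start with what sits on each atom that matters. On one side, C5 belongs to a four-membered carbon ring and is double-bonded to O2. O2 carries the positive formal charge and holds O9, which carries the negative one. On the other side, S4 holds H4 and stands on a carbon of a three-membered ring, and that same ring carbon bears the propanoyl group.

What has to change? C5-S4 forms, O9-H4 forms and S4-H4 breaks, all in the same step, and C5-O2 drops to a single bond. You end up with `CCC(=O)C1([S:4][C:5]2([O:2][OH:9])CCC2)CC1`, where C5 stays in its ring and bears both S4 and O2, and the former H4 stands on O9.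

What differs between the members? The partner `[O-][O+]=C1CCC1` is common to all four. The variation lies in the group on the ring carbon next to S4, as you can read from `CCC(=O)C1(S)CC1`, `CC1(S)CC1`, `CC(=O)C1(S)CC1` and `N#CCC1(S)CC1`. You can sort these as drawn. The propanoyl and acetyl members attach a carbonyl carbon to that ring carbon. The methyl member attaches a plain methyl carbon, and the cyanomethyl member attaches a methylene carbon that holds a cyano group.

So how high are the barriers, and what else changes from member to member? Unless something else is named, an energy here is an electronic energy at ωB97M-V/def2-TZVP on geometries from B3LYP-D3(BJ)/def2-SVP in the gas phase and a barrier is counted from the separated molecules. Watch the sign in what comes now. Take the first pair: the barrier in electronic energy above the separated molecules at ωB97M-V/def2-TZVP//B3LYP-D3(BJ)/def2-SVP in the gas phase for the propanoyl member, -6.1 kcal/mol, and that for the methyl member, -5.4 kcal/mol, are about the same. Now the second pair: the barrier in electronic energy above the separated molecules at ωB97M-V/def2-TZVP//B3LYP-D3(BJ)/def2-SVP in the gas phase for the acetyl member, -6.2 kcal/mol, and that for the cyanomethyl member, -6.6 kcal/mol, are about the same. Across the four, the calculation finds a range of 1.2 kcal/mol between the lowest and the highest value of the barrier in electronic energy above the separated molecules at ωB97M-V/def2-TZVP//B3LYP-D3(BJ)/def2-SVP in the gas phase in the series.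

Does the reaction energy change from member to member as well? Here it is: in rising order of the reaction energy in electronic energy between the separate, relaxed molecules of the two sides at ωB97M-V/def2-TZVP//B3LYP-D3(BJ)/def2-SVP in the gas phase: the acetyl member, -51.3 kcal/mol; the methyl member, -50.0 kcal/mol; the cyanomethyl member, -48.8 kcal/mol, and the propanoyl member, -48.5 kcal/mol, about the same.

Now we turn to the bonds, and you need one definition: by bond order is meant the Wiberg bond order in the IAO basis, at B3LYP-D3(BJ)/def2-SVP. Where on the path does the saddle point stand? The transition state is early in all four members. How far have the three bonds come? On average the three forming and breaking bonds stand at 21% of their change in bond order at the transition state of the propanoyl member, and on average the three forming and breaking bonds stand at 20% of their change in bond order at the transition state of the methyl member. For the other pair, on average the three forming and breaking bonds stand at 21% of their change in bond order at the transition state of the acetyl member, and on average the three forming and breaking bonds stand at 22% of their change in bond order at the transition state of the cyanomethyl member.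

Now follow H4 as it leaves S4 for O9. How long is O9-H4 in each member at the saddle point? In rising order of the length of O9-H4 at the transition state: the propanoyl member, 1.50 Å, and the acetyl member, 1.51 Å, and the cyanomethyl member, 1.51 Å, about the same; the methyl member, 1.57 Å. Take the methyl member by itself, and you see the other two distances: the optimised structure has C5-S4 at 2.69 Å at the transition state of the methyl member and S4-H4 at 1.45 Å. What about the two bonds to H4 in that member? At the transition state of the methyl member, O9-H4 and S4-H4 are about equally far along.

How evenly do the three bonds change? The computed values are a synchronicity of 0.97 at the transition state of the propanoyl member and a synchronicity of 0.92 at the transition state of the methyl member. The remaining two members come to a synchronicity of 0.97 at the transition state of the acetyl member and a synchronicity of 0.98 at the transition state of the cyanomethyl member.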